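In the reactant of `C[C:1](=O)[C@@:6]1(C)[CH:2]=[CH:8][C:9](c2ccco2)=[CH:3]1>>C[C:1](=O)[C@H:3]1[C:6](C)=[CH:2][CH:8]=[C:9]1c1ccco1`, the ring carbon C6 bears an acetyl group, attached through its carbonyl carbon C1, and a methyl group, and a furyl group, joined through the furan carbon next to the ring oxygen, stands on C9. The step drawn here, read from left to right, is a [1,5]-sigmatropic shift of an acyl group around a cyclopentadiene ring. The reactant is a cyclopentadiene whose five ring carbons run C6, C2, C8, C9, C3 and close back on C6. C6 is its saturated ring carbon, a quaternary stereocentre with four different substituents: the acetyl group, the methyl group, C2 and C3. The two ring double bonds are C8-C2 and C3-C9. C2, C8 and C3 each carry one hydrogen. C3 lies between C6 and C9, so the carbon that receives the acetyl group is bonded to the carbon that bears the furyl group. The C1-C6 bond breaks, and the new bond C1-C3 forms. C3-C9 drops to a single bond, and C8-C2 drops to a single bond. C6-C2 rises to a double bond, and C9-C8 rises to a double bond. C3 and C6 stay bonded to each other, and no hydrogen changes its carbon. No bond of the furan ring changes, and the carbon-oxygen double bond of the acetyl group stays as drawn. The product is a cyclopentadiene with C3 as its saturated ring carbon, now a stereocentre bearing the acetyl group and one hydrogen; the methyl group on C6 and the furyl group on C9 now stand at the two ends of the diene C6-C2 and C9-C8. Electronic energies in the gas phase, barriers from the reactant at its lowest located minimum; both levels on geometries from B3LYP-D3(BJ)/def2-SVP. +0.1 kcal/mol: by so much this step's barrier moves from B3LYP/def2-SVP, 18.2 kcal/mol, to B3LYP-D3(BJ)/def2-SVP, 18.3 kcal/mol. The 136 steps of its class computed alike show +0.4 kcal/mol in the median for that change, eight of ten between -0.3 kcal/mol and +1.2 kcal/mol: this step lies inside that span. Between B3LYP/def2-SVP and B3LYP-D3(BJ)/def2-SVP the class's median move is small, +0.4 kcal/mol: on a next step of this class computed alike it is the allowance that counts: 0.8 kcal/mol around the barrier at B3LYP/def2-SVP with the median added, as in eight of ten or more of these steps. For this step the sum is 18.6 kcal/mol and the barrier at B3LYP-D3(BJ)/def2-SVP 18.3 kcal/mol: 0.3 kcal/mol apart, within the allowance; without the median added the miss is 0.1 kcal/mol; this step is itself among the 136 steps counted.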